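In `N#CC[N:8]=[N+:1]=[N-:3].COC(=O)[CH:7]=[C:5](C)C>>COC(=O)[C@@H:7]1[N:8](CC#N)[N:1]=[N:3][C:5]1(C)C`, N8 at one end of the azide carries a methylene group bearing the cyano group, and N3 is the other, bare end. On the alkene, C7 carries the ester group and one hydrogen, while C5 carries two methyl groups. Two bonds form, N8-C7 and N3-C5. The product holds a ring of five atoms.

As drawn, from left to right, this step is a 1,3-dipolar cycloaddition of an azide to an alkene.

What might these groups do to the energy? The forecaster reasoned that the two methyl groups on C5 were the decisive feature. It reasoned that a new bond to that carbon would cost repulsion in the transition state. The forecaster judged that this substitution would raise the barrier above that of a monosubstituted acrylate. The cyano group was thought to leave the barrier near that of a plain alkyl azide. The forecaster reasoned that trading pi bonds for two sigma bonds would release energy. It expected the lost conjugation of the ester and the new quaternary carbon to eat into that gain.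

How high is the barrier? Energies are given in electronic energy at ωB97M-V/def2-TZVP//B3LYP-D3(BJ)/def2-SVP in the gas phase, unless something else is named, and a barrier is counted from the separated molecules. In the optimised transition state the reacting atoms form a ring of five atoms, and the ester carbonyl group is s-trans to the reacting double bond beside it. The calculation finds a barrier of 19.5 kcal/mol in electronic energy above the separated molecules at ωB97M-V/def2-TZVP//B3LYP-D3(BJ)/def2-SVP in the gas phase. The blind forecast of 27.0 kcal/mol for the barrier in electronic energy above the separated molecules at ωB97M-V/def2-TZVP//B3LYP-D3(BJ)/def2-SVP in the gas phase was 7.5 kcal/mol too high.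

What happens when other kinds of energy replace the bare electronic energy? Zero-point energy comes first, and with it the saddle point has a barrier of 20.9 kcal/mol in electronic energy with zero-point energy above the separated molecules at ωB97M-V/def2-TZVP//B3LYP-D3(BJ)/def2-SVP in the gas phase. The enthalpy of activation is the difference in enthalpy between the transition state and the starting point, which adds thermal energy and the pressure-volume term to the zero-point corrected energy. Here the saddle point shows a barrier of 20.1 kcal/mol in enthalpy above the separated molecules at ωB97M-V/def2-TZVP//B3LYP-D3(BJ)/def2-SVP in the gas phase. Free energy comes next, with a barrier of 35.0 kcal/mol in free energy (harmonic, 1 atm) above the separated molecules at ωB97M-V/def2-TZVP//B3LYP-D3(BJ)/def2-SVP in the gas phase. Treating the low modes after Grimme brings a barrier of 35.4 kcal/mol in free energy (low modes after Grimme, 1 atm) above the separated molecules at ωB97M-V/def2-TZVP//B3LYP-D3(BJ)/def2-SVP in the gas phase. The standard state is the remaining choice, and with it come a barrier of 33.1 kcal/mol in free energy (harmonic, 1 M) above the separated molecules at ωB97M-V/def2-TZVP//B3LYP-D3(BJ)/def2-SVP in the gas phase and a barrier of 33.5 kcal/mol in free energy (low modes after Grimme, 1 M) above the separated molecules at ωB97M-V/def2-TZVP//B3LYP-D3(BJ)/def2-SVP in the gas phase.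

From where is the climb counted? The two partners also form a complex, a minimum at the reactant end of the path. From that minimum the saddle point has a barrier of 25.8 kcal/mol in electronic energy above the complex of the two partners at ωB97M-V/def2-TZVP//B3LYP-D3(BJ)/def2-SVP in the gas phase. Its free-energy counterpart is a barrier of 28.6 kcal/mol in free energy (low modes after Grimme, 1 atm) above the complex of the two partners at ωB97M-V/def2-TZVP//B3LYP-D3(BJ)/def2-SVP in the gas phase. Counted from the complex of the two partners the barrier in electronic energy at B3LYP-D3(BJ)/def2-SVP in the gas phase is 9.0 kcal/mol higher than counted from the separated molecules. One caution: in a basis of this size each partner borrows the other's basis functions once the two are close, which lowers the complex and the transition state by a few kcal/mol against the separated molecules (basis-set superposition).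

Where does the step lead? The separate molecules show a reaction energy in electronic energy between the separate, relaxed molecules of the two sides at ωB97M-V/def2-TZVP//B3LYP-D3(BJ)/def2-SVP in the gas phase that comes to -33.2 kcal/mol. The blind forecast of -24.0 kcal/mol for the reaction energy in electronic energy between the separate, relaxed molecules of the two sides at ωB97M-V/def2-TZVP//B3LYP-D3(BJ)/def2-SVP in the gas phase was 9.2 kcal/mol too high. The path has a reaction energy in electronic energy between the minima at the two ends of the path at ωB97M-V/def2-TZVP//B3LYP-D3(BJ)/def2-SVP in the gas phase that comes to -23.8 kcal/mol. Its geometry level has a reaction energy in electronic energy between the minima at the two ends of the path at B3LYP-D3(BJ)/def2-SVP in the gas phase that comes to -18.2 kcal/mol.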